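`[H]/N=[CH:8]\[C:4](N)=[C:1]=N`

Take a small open chain with an amino group on its middle carbon, C4, and, as you look at the drawing, ask which groups sit on the reacting atoms and next to them: `[H]/N=[CH:8]\[C:4](N)=[C:1]=N>>[H]/N=[CH:1]/[C:4](N)=[C:8]=N`. The bonds that change in this step: a carbon-hydrogen bond forms, a carbon-hydrogen bond breaks, a carbon-carbon single bond becomes a double bond and a carbon-carbon double bond becomes a single bond; the members of its class, steps that start from one molecule, drawn from a public data set and recomputed here, share this pattern. The sorting looks at the changing bonds and at which of them share an atom, at nothing beyond in the molecule; the members hold up to 8 non-hydrogen atoms. What do you find at each reacting atom in the reactant? C8 bears H8, has a double bond to a nitrogen that carries its own hydrogen, and is joined to C4 by a single bond. C4 holds the amino group and is joined to C1 by a double bond. And C1? It bears no hydrogen: its two double bonds run to C4 and to a second nitrogen, which also carries a hydrogen of its own. Which atom changes partners? That is H8: C8-H8 breaks and C1-H8 forms. C4-C8 rises to a double bond, and C4-C1 drops to a single bond. How many atoms take a direct part? There are four, three carbons and one hydrogen: at the saddle point, H8, C8, C4 and C1 form a ring of four atoms. In the product, C1 bears the former H8, and C8, now without a hydrogen, has its two double bonds to C4 and to its nitrogen. Gas phase, electronic energies, barriers from the minimum at the reactant end of the path; the geometries come from B3LYP-D3(BJ)/def2-SVP. The barrier of this step: 56.8 kcal/mol at M06-2X/def2-TZVP; 56.1 kcal/mol at ωB97M-V/def2-TZVP; the move, -0.7 kcal/mol. Eight of ten of the 194 steps of its class computed alike show a move between -1.9 kcal/mol and -0.7 kcal/mol, with a median of -1.3 kcal/mol: this step lies at the upper edge of that span. For a next step of this class computed alike, add the class's median to its barrier at M06-2X/def2-TZVP and allow 0.6 kcal/mol either way for the barrier at ωB97M-V/def2-TZVP: of the steps counted, eight of ten or more bear that out. For this step the sum of 56.8 kcal/mol and the median is 55.5 kcal/mol; the barrier at ωB97M-V/def2-TZVP is 56.1 kcal/mol, 0.6 kcal/mol away, within the allowance; without the median the distance is 0.7 kcal/mol. The 194 steps counted include this step.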